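The forecaster thought of the bridging carbonyl group before anything else. The step in question is `O=C[C:1]1=[C:8](C(F)(F)F)[C@@H:2]2CC[C@H:5]1[C:4]2=[O:7]>>O=C[C:1]1=[CH:5]CC[CH:2]=[C:8]1C(F)(F)F.[C-:4]#[O+:7]`. The step drawn here, read from left to right, is a cheletropic loss of carbon monoxide from a cyclic ketone to a diene. The reactant is built on a six-membered ring, and a single carbonyl group spans that ring. In the labels of the drawing, the carbonyl carbon C4 is joined to C2 and to C5, and it carries O7. The double bond of the ring lies between C1 and C8. C1 bears the aldehyde group and is joined to C5, while C8 bears the trifluoromethyl group and is joined to C2. On the product side, C2-C4 and C5-C4 are gone, C4 and O7 have left as carbon monoxide, and the ring holds a diene. C2-C8 and C1-C5 each rise to a double bond, C4-O7 rises to a triple bond, and C8-C1 drops to a single bond.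

The forecaster reasoned that opening the one-carbon bridge should drive the step. It expected further help from the conjugated diene and from the freed carbon monoxide. The forecaster concluded that the barrier should be low. It reasoned that a step with such a strong drive should have an early transition state, with both bonds to C4 stretched only in part. The two breaking bonds were expected to differ. The forecaster argued that the aldehyde group on C1 could already delocalise electron density from the forming pi centre at C5. C5-C4 was expected to be the more stretched bond at the transition state. C2-C4 should stay the shorter one, on the side of the trifluoromethyl group.

The first matter is the height of the saddle point. For the energies below, unless something else is named, an energy here is an electronic energy with zero-point energy at PBE0-D3(BJ)/def2-TZVP on geometries from B3LYP-D3(BJ)/def2-SVP in the gas phase, and a barrier is counted from the minimum at the reactant end of the path. The surrounding medium comes up at once: going from the gas phase to the SMD (solvation model based on density) continuum model of acetonitrile at B3LYP-D3(BJ)/def2-SVP, in electronic energy, raises the barrier, counted from the reactant at its lowest located minimum, by 2.1 kcal/mol. In the same comparison, going from the gas phase to the SMD (solvation model based on density) continuum model of toluene at B3LYP-D3(BJ)/def2-SVP, in electronic energy, raises the barrier, counted from the reactant at its lowest located minimum, by 1.6 kcal/mol. Finally, going from the gas phase to a conductor-like polarizable continuum model of toluene at B3LYP-D3(BJ)/def2-SVP, in electronic energy, moves the barrier, counted from the reactant at its lowest located minimum, by 0.6 kcal/mol, which counts as about the same. Across the functionals, the barrier in electronic energy with zero-point energy above the minimum at the reactant end of the path in the gas phase, always with the saddle point and the minima on both sides as optimised at B3LYP-D3(BJ)/def2-SVP, comes to 30.0 kcal/mol at B3LYP-D3(BJ)/def2-SVP, 30.7 kcal/mol at M06-2X/6-31G(d), 32.5 kcal/mol at ωB97M-V/def2-TZVP, 35.0 kcal/mol at ωB97X-D/6-311+G(d,p) and 34.1 kcal/mol at PBE0-D3(BJ)/def2-TZVP. The blind forecast of 13.0 kcal/mol for the barrier in electronic energy with zero-point energy above the minimum at the reactant end of the path at PBE0-D3(BJ)/def2-TZVP//B3LYP-D3(BJ)/def2-SVP in the gas phase lies 21.1 kcal/mol under the calculated value.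

The next matter is the geometry at the saddle point. The path opens with C2-C4 measuring 1.56 Å at the reactant end of the path and arrives at C2-C4 measuring 2.25 Å at the transition state. The forecast of 2.05 Å for C2-C4 is 0.20 Å shorter than the calculated value. The other bond of the bridge opens with C5-C4 measuring 1.55 Å at the reactant end of the path and arrives at C5-C4 measuring 1.99 Å at the transition state. The forecast of 2.20 Å for C5-C4 is 0.21 Å longer than the calculated value. Side by side, C2-C4 at the transition state, 2.25 Å, is longer than C5-C4, 1.99 Å. The forecast that C5-C4 would be the more stretched bond does not hold.

For the bonding, by bond order is meant the Wiberg bond order in the IAO basis, by charge the IAO charge, at B3LYP-D3(BJ)/def2-SVP. The two breaking bonds show a bond order of 0.30 for C2-C4 at the transition state and a bond order of 0.46 for C5-C4. Within the ring, the saddle point has a bond order of 1.44 for C2-C8, a bond order of 1.30 for C1-C5 and a bond order of 1.29 for C8-C1. The departing carbonyl unit has a bond order of 2.28 for C4-O7. C2-C4 has covered 67% of the way to its product bond order, and C5-C4 has covered 50% of the way to its product bond order. On average the two breaking bonds stand at 58% of their change in bond order. C2-C4 is further along than C5-C4 at the transition state. The two bonds to C4 show a synchronicity of 0.86 at the transition state. The path has a single stage. As for the position of the saddle point on the path, the blind forecast that the transition state would be early does not hold: the transition state is central.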